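How high is the barrier of the step `C/[N:5]=[CH:4]/[C:1]1=[C:8]([CH3:3])CCCC1>>C[NH:5]/[CH:4]=[C:1]1/CCCC[C:8]1=[CH2:3]`, how long are the two bonds to H3 at its transition state, and where on the path does that transition state stand?

The forecaster could see the structures, the bonds that change, the level and the medium, and it could see no number of the calculation. The step drawn here, read from left to right, is a [1,5] sigmatropic shift of hydrogen from a methyl group, cis to the imine carbon and facing the lone pair of nitrogen, to the nitrogen of a 1-azadiene, giving a dienamine.

The labels give the connections. On the left, H3 sits on the methyl carbon C3. C3 is attached to the ring carbon C8, C8 is doubly bonded to C1, C1 carries the imine carbon C4, and C4 is doubly bonded to N5, which also bears a methyl group. On the right, the former H3 stands on N5, C3 is a methylene end doubly bonded to C8, C1 is doubly bonded to C4, and N5 is singly bonded to C4. So the drawing asks for this: H3-C3 breaks and H3-N5 forms, C3-C8 and C1-C4 each rise to a double bond, and C8-C1 and C4-N5 each drop to a single bond.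

From these structures alone the forecaster reasoned toward the barrier, the two lengths and the position of the transition state. The forecaster reasoned that the strength of the methyl carbon-hydrogen bond would make the shift costly. It reasoned that the ring geometry would force the hydrogen to bridge a long distance. It thought that nitrogen would lower the barrier relative to an all-carbon analogue, and that its lone pair would help to stabilize the new bond. The forecaster argued that the tetrasubstituted alkene and the ring would hold the chain in a favourable arrangement. From these effects the forecaster judged what the barrier should be. It expected the breaking bond at C3 to be stretched beyond the forming bond at N5. It reasoned that the nitrogen-hydrogen bond would be the shorter one at equilibrium. The forecaster inferred that these two lengths would mean a central transition state.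

Now the calculation. For the energies, here the level is ωB97M-V/def2-TZVP//B3LYP-D3(BJ)/def2-SVP in the gas phase, energies are told in free energy (low modes after Grimme, 1 M) and a barrier is measured from the minimum at the reactant end of the path, save where something else is named. The calculation gives the step a 29.1 kcal/mol barrier at ωB97M-V/def2-TZVP//B3LYP-D3(BJ)/def2-SVP in the gas phase, in free energy (low modes after Grimme, 1 M), above the minimum at the reactant end of the path. The blind forecast of 32.0 kcal/mol for the barrier in free energy (low modes after Grimme, 1 M) above the minimum at the reactant end of the path at ωB97M-V/def2-TZVP//B3LYP-D3(BJ)/def2-SVP in the gas phase came out 2.9 kcal/mol too high. The balance of the whole step is a reaction energy of 5.5 kcal/mol at ωB97M-V/def2-TZVP//B3LYP-D3(BJ)/def2-SVP in the gas phase, in free energy (low modes after Grimme, 1 M), between the minima at the two ends of the path.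

The geometry comes next. The carbon side begins with H3-C3 at 1.10 Å at the reactant end of the path and reaches H3-C3 at 1.41 Å at the transition state. The forecast of 1.42 Å for H3-C3 came out 0.01 Å too long, which counts as a hit. The nitrogen side comes to H3-N5 at 1.30 Å. The forecast of 1.28 Å for H3-N5 came out 0.02 Å too short, which counts as a hit. The finished bond has H3-N5 at 1.02 Å at the product end of the path.

To read the bonding, the charges are IAO charges and the bond orders are of Wiberg's kind, in the IAO basis, at B3LYP-D3(BJ)/def2-SVP. The two bonds to the migrating hydrogen carry a bond order of 0.46 for H3-N5 at the transition state and a bond order of 0.43 for H3-C3. The chain between C3 and N5 shows a bond order of 1.33 for C3-C8 and a bond order of 1.33 for C1-C4. The same chain also has a bond order of 1.42 for C8-C1 and a bond order of 1.52 for C4-N5. The migrating atom itself carries a charge of 0.15 e on H3 at the reactant end of the path, then a charge of 0.21 e on H3 at the transition state. The carbon it comes from has a charge of -0.39 e on C3 at the reactant end of the path, then a charge of -0.47 e on C3 at the transition state. The nitrogen it moves to has a charge of -0.28 e on N5 at the reactant end of the path, then a charge of -0.27 e on N5 at the transition state.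

The path runs in one stage. In terms of progress, H3-C3 has covered 55% of the way to its product bond order at the transition state, and H3-N5 has covered 51% of the way to its product bond order. On average the two forming and breaking bonds stand at 53% of their change in bond order, with a synchronicity of 0.96 at the transition state. H3-C3 and H3-N5 are about equally far along at the transition state. The blind forecast that the transition state would be central holds: the transition state is central.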